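In `CC(=O)/[CH:9]=[N+:4](/C)[O-:2]`, C9 carries an acetyl group and one hydrogen and is doubly bonded to N4; N4 bears a methyl group and O2, with a formal positive charge on N4 and a formal negative charge on O2. In `C[C:8](C)=[CH:1]C(F)(F)F`, C8 carries two methyl groups and is doubly bonded to C1, which bears one hydrogen and a trifluoromethyl group. The drawn product is `CC(=O)[C@@H:9]1[N:4](C)[O:2][C@H:1](C(F)(F)F)[C:8]1(C)C`: a five-membered ring runs through C9, N4, O2, C1 and C8, with the acetyl group on C9, the methyl group on N4, the trifluoromethyl group on C1 and both methyl groups on C8. The step drawn here, read from left to right, is a 1,3-dipolar cycloaddition of a nitrone to an alkene.

Reading the two sides against each other, C9-C8 and O2-C1 are the two bonds that form. The atoms C9, N4 and O2 come from one molecule, and C8 and C1 from the other. The acetyl-bearing C9 is joined to the carbon with the two methyl groups, and O2 to the carbon with the trifluoromethyl group. C9-N4 drops to a single bond, and C8-C1 drops to a single bond. The drawn product carries neither formal charge. The calculation treats the exo transition state, in which the acetyl carbonyl group is s-trans to the reacting C9-N4 double bond and the reacting atoms form a ring of five atoms. The path has a single stage.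

Energies now enter the account: unless something else is named, an energy here is an electronic energy at B3LYP-D3(BJ)/def2-SVP in the gas phase and a barrier is counted from the complex of the two partners. For the progress of the bonds, bond orders are Wiberg bond orders in the IAO basis.

On the computed path, the pair to look at is C9-C8 and O2-C1: at 50% of the stretch of the path in which the bonds change, the electronic energy at B3LYP-D3(BJ)/def2-SVP in the gas phase is 22.5 kcal/mol above the complex of the two partners, with C9-C8 at 2.24 Å (bond order 0.35), O2-C1 at 2.07 Å (0.35). Where does the transition state lie on this stretch? The transition state comes at 53% of the stretch of the path in which the bonds change. How high is the climb to this saddle point? The calculation gives a barrier that comes to 22.6 kcal/mol in electronic energy above the complex of the two partners at B3LYP-D3(BJ)/def2-SVP in the gas phase. Beside it stands a barrier that comes to 25.2 kcal/mol in electronic energy above the complex of the two partners at ωB97M-V/def2-TZVP//B3LYP-D3(BJ)/def2-SVP in the gas phase. How far have the bond changes come at this saddle point? Judged by how far the bond changes have come at the transition state, 42% on average (under 40% early, over 60% late), the transition state is central; the per cent of the stretch says where it lies on the way, which is another measure. And how do C9-C8 and O2-C1 stand against each other there? At the transition state, C9-C8 and O2-C1 are about equally far along. Do the two bonds change together or one after the other along the path? Along the path C9-C8 and O2-C1 change together.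

On C9-C8 and O2-C1 again, at 76% of the stretch of the path in which the bonds change, the electronic energy at B3LYP-D3(BJ)/def2-SVP in the gas phase is 14.9 kcal/mol above the complex of the two partners, with C9-C8 at 1.91 Å (bond order 0.70), O2-C1 at 1.79 Å (0.69). The point at 76% of that stretch is not the path's end: its energy stands 26.5 kcal/mol above the minimum at the product end of the path. For the whole step, the calculation reports a -11.6 kcal/mol reaction energy in electronic energy between the minima at the two ends of the path at B3LYP-D3(BJ)/def2-SVP in the gas phase.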